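`N#C[C:9]1(C#N)[CH2:5][N:4]1c1cccc(C(F)(F)F)c1`

Let me read the drawing. The reactant holds a three-membered ring made of N4, C5 and C9. C9 carries two cyano groups and bears no hydrogen. C5 is a methylene carbon with two hydrogens. N4 carries a phenyl ring, and that phenyl ring bears a trifluoromethyl group in the meta position. The ring has one nitrogen and two carbons, and the two carbons carry different groups. There are three ring bonds, and exactly one of them joins carbon to carbon. That is the bond I keep in view.

Now I write the change down. The step runs `N#C[C:9]1(C#N)[CH2:5][N:4]1c1cccc(C(F)(F)F)c1>>N#C[C-:9](C#N)[N+:4](c1cccc(C(F)(F)F)c1)=[CH2:5]`. The step drawn here, read from left to right, is a ring opening of an aziridine to an azomethine ylide.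

I read off what the drawing demands. C9-C5 breaks. N4-C5 rises to a double bond. N4 stays bonded to C9 and to the phenyl ring. Both cyano groups stay on C9. On the right, N4 has a formal positive charge and C9 a formal negative charge. The ring is gone, and N4, C5 and C9 now form an open chain. That much is settled by the structures. The energies and the place of the saddle point are open, and I take them one at a time.

I fix my terms now. Barriers are counted from the minimum at the reactant end of the path; unless something else is named they are given in electronic energy, in the gas phase, at B3LYP-D3(BJ)/def2-SVP. Also, by bond order is meant the Wiberg bond order in the IAO basis, by charge the IAO charge.

I turn to C9-C5, the bond that breaks. 28% into the stretch of the path in which the bonds change, the electronic energy at B3LYP-D3(BJ)/def2-SVP in the gas phase stands at 16.6 kcal/mol above the minimum at the reactant end of the path; C9-C5 is 1.76 Å long (bond order 0.78).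

Where does the transition state lie? The transition state lies at 64% of the stretch of the path in which the bonds change.

How does that place read by the bond changes? Judged by how far the bond changes have come, the transition state is central.

Where does C9-C5 stand in its own change? C9-C5 reaches half of its change at 58% of the stretch of the path in which the bonds change.

I write down the shape of the path as well. Along the path the bonds change in one stage.

What does C9-C5 look like at the transition state? 64% into the stretch of the path in which the bonds change, the electronic energy at B3LYP-D3(BJ)/def2-SVP in the gas phase stands at 24.9 kcal/mol above the minimum at the reactant end of the path; C9-C5 is 2.01 Å long (bond order 0.51).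

How high is the barrier? The calculation gives a 24.9 kcal/mol barrier in electronic energy above the minimum at the reactant end of the path at B3LYP-D3(BJ)/def2-SVP in the gas phase. Right beside it stands a 33.1 kcal/mol barrier in electronic energy above the minimum at the reactant end of the path at ωB97M-V/def2-TZVP//B3LYP-D3(BJ)/def2-SVP in the gas phase.

I go on to the other side of the saddle point and look at C9-C5 once more. 99% into the stretch of the path in which the bonds change, the electronic energy at B3LYP-D3(BJ)/def2-SVP in the gas phase stands at 20.6 kcal/mol above the minimum at the reactant end of the path; C9-C5 is 2.20 Å long (bond order 0.27). The point at 99% of that stretch is not the path's end: its energy stands 20.8 kcal/mol above the minimum at the product end of the path. In the calculation the step carries a reaction energy of -0.2 kcal/mol in electronic energy between the minima at the two ends of the path at B3LYP-D3(BJ)/def2-SVP in the gas phase. With the geometries unchanged, a better level, ωB97M-V/def2-TZVP, gives this step a reaction energy of +7.9 kcal/mol. In electronic energy the step is therefore uphill, not downhill.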